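In the alkene `CO[C:9]1=[CH:7]CCCC1`, C9 bears a methoxy group, C7 bears one hydrogen, and both belong to a six-membered ring. In `[CH:6]#[N+:5][O-:1]`, C6 bears one hydrogen, N5 stands between C6 and O1, N5 carries a formal positive charge and O1 a formal negative one. The step as drawn is `[CH:6]#[N+:5][O-:1].CO[C:9]1=[CH:7]CCCC1>>CO[C@@:9]12CCCC[C@@H:7]1[O:1][N:5]=[CH:6]2`. As drawn, from left to right, this step is a 1,3-dipolar cycloaddition of a nitrile oxide to an alkene. The new bonds are C6-C9 and O1-C7, and with N5 they close a ring of five atoms. C9-C7 drops to a single bond, and N5-C6 goes from a triple to a double bond.

The forecaster reasoned that the methoxy group would make the alkene electron rich, with C7 as its nucleophilic end. It reasoned that C7 should normally pair with the electrophilic C6. The forecaster judged the drawn pairing of C7 with O1 to be an electronic mismatch. The new quaternary centre at C9 was thought to raise the barrier as well. The forecaster concluded that the barrier should exceed that of a terminal alkene with the same dipole. For the overall energy change, the forecaster reasoned that exchanging pi bonds for two new single bonds should be strongly exothermic. It assumed that the ring fusion would add hardly any extra cost.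

Barriers are counted from the separated molecules; unless something else is named they are given in electronic energy, in the gas phase, at ωB97M-V/def2-TZVP//B3LYP-D3(BJ)/def2-SVP. The calculation gives a barrier in electronic energy above the separated molecules at ωB97M-V/def2-TZVP//B3LYP-D3(BJ)/def2-SVP in the gas phase that comes to 20.3 kcal/mol. The blind forecast of 17.0 kcal/mol for the barrier in electronic energy above the separated molecules at ωB97M-V/def2-TZVP//B3LYP-D3(BJ)/def2-SVP in the gas phase lies 3.3 kcal/mol under the calculated value.

From where else can the climb be counted? The two molecules can also start as a complex. That start yields a barrier in electronic energy above the complex of the two partners at ωB97M-V/def2-TZVP//B3LYP-D3(BJ)/def2-SVP in the gas phase that comes to 24.6 kcal/mol. For the gap between the two zeros, counted from the complex of the two partners the barrier in electronic energy at B3LYP-D3(BJ)/def2-SVP in the gas phase is 6.6 kcal/mol higher than counted from the separated molecules. One caution: in a basis of this size each partner borrows the other's basis functions once the two are close, which lowers the complex and the transition state by a few kcal/mol against the separated molecules (basis-set superposition).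

Next come other functionals and basis sets on unchanged geometries. Side by side, with the saddle point and the minima on both sides kept as optimised at B3LYP-D3(BJ)/def2-SVP, the barrier in electronic energy above the separated molecules in the gas phase comes to 15.3 kcal/mol at B3LYP-D3(BJ)/def2-SVP, 20.2 kcal/mol at M06-2X/6-311+G(d,p), 23.1 kcal/mol at M06-2X/def2-TZVP, 15.8 kcal/mol at PBE0-D3(BJ)/def2-SVP and 20.3 kcal/mol at ωB97M-V/def2-TZVP. Taken as shifts, in electronic energy in the gas phase, the change from B3LYP-D3(BJ)/def2-SVP to M06-2X/6-311+G(d,p)//B3LYP-D3(BJ)/def2-SVP raises the barrier, counted from the separated molecules, by 4.9 kcal/mol. In the same comparison, in electronic energy in the gas phase, the change from B3LYP-D3(BJ)/def2-SVP to M06-2X/def2-TZVP//B3LYP-D3(BJ)/def2-SVP raises the barrier, counted from the separated molecules, by 7.9 kcal/mol. Last among the levels, in electronic energy in the gas phase, the change from B3LYP-D3(BJ)/def2-SVP to PBE0-D3(BJ)/def2-SVP//B3LYP-D3(BJ)/def2-SVP moves the barrier, counted from the separated molecules, by 0.5 kcal/mol, which counts as about the same.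

Solvent models come last. Going from the gas phase to a conductor-like polarizable continuum model of acetonitrile at B3LYP-D3(BJ)/def2-SVP, in electronic energy, raises the barrier, counted from the separated molecules, by 1.5 kcal/mol, and going from the gas phase to the SMD (solvation model based on density) continuum model of acetonitrile at B3LYP-D3(BJ)/def2-SVP, in electronic energy, raises the barrier, counted from the separated molecules, by 1.2 kcal/mol. For the second solvent, going from the gas phase to a conductor-like polarizable continuum model of toluene at B3LYP-D3(BJ)/def2-SVP, in electronic energy, moves the barrier, counted from the separated molecules, by 0.8 kcal/mol, which counts as about the same, while going from the gas phase to the SMD (solvation model based on density) continuum model of toluene at B3LYP-D3(BJ)/def2-SVP, in electronic energy, raises the barrier, counted from the separated molecules, by 1.2 kcal/mol.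

The step ends in the bicyclic product, with its fused five- and six-membered rings. It has a reaction energy of -44.0 kcal/mol in electronic energy between the separate, relaxed molecules of the two sides at ωB97M-V/def2-TZVP//B3LYP-D3(BJ)/def2-SVP in the gas phase. The blind forecast of -45.0 kcal/mol for the reaction energy in electronic energy between the separate, relaxed molecules of the two sides at ωB97M-V/def2-TZVP//B3LYP-D3(BJ)/def2-SVP in the gas phase lies 1.0 kcal/mol under the calculated value and counts as a hit. The path shows a reaction energy of -39.7 kcal/mol in electronic energy between the minima at the two ends of the path at ωB97M-V/def2-TZVP//B3LYP-D3(BJ)/def2-SVP in the gas phase. The geometry optimisation level yields a reaction energy of -30.3 kcal/mol in electronic energy between the minima at the two ends of the path at B3LYP-D3(BJ)/def2-SVP in the gas phase.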